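What could the forecaster see, and what could it not? It saw the drawn structures and the bonds that change, and it saw no energy and no length from any calculation. The reaction as drawn is `O=C(c1cc2c(nc1C)[c:3]([O-:8])c(cc2Br)Br)OCc1ccccc1.C[CH2:1][Br:6]>>c1(cc2c(cc([c:3]([O:8][CH2:1]C)c2nc1C)Br)Br)C(=O)OCc1ccccc1.[Br-:6]`.

The step is a displacement of halide from an alkyl halide by an aryloxide.

The structures themselves can be read without help. O8 bears the formal negative charge of the substrate and is attached to the ring carbon C3. Two bromines are attached to that same ring, while a methyl group and the ester group are attached to the ring that holds the nitrogen. In the bromoethane, the methylene carbon C1 carries Br6. The bond O8-C1 forms and the bond C1-Br6 breaks.

What would such a picture suggest about the height and the lengths? The forecaster pictured O8 attacking C1 from the back as bromide left on the opposite side. It reasoned that the two partners would bind to each other as ion and dipole. It expected this binding to add to the barrier. The forecaster reasoned that the oxygen would be a poor nucleophile because its charge would spread into the ring system. It expected the bromines, the ring nitrogen and the ester group to hold that charge further. The forecaster thought the methyl group on C1 would raise the barrier slightly. It expected a loose and fairly central transition state. The forming bond should stay clearly beyond its final length. The breaking bond should be clearly stretched, given a good leaving bromide.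

What has to be known before any height means anything?

The energies and geometries come from a neural network potential, OrbMol v2. One convention governs the heights: counting starts at the two partners' complex, in gas-phase electronic energy, unless noted.

So how high is the step? The climb comes out as an 18.2 kcal/mol barrier. The blind guess of 19.0 kcal/mol for the barrier was 0.8 kcal/mol too high. The path was traced from a single initial conformer.

What does the forming bond look like at the transition state? The optimised structure has O8-C1 at 2.00 Å in the transition structure. The forecast of 2.00 Å for O8-C1 proved right to the printed digit. Against that stands an O8-C1 distance of 1.47 Å at the path's end.

A distance alone leaves open how much bonding is present, and a definition is needed before that can be asked: GFN2-xTB gave both the charges and the Wiberg bond orders. The same structure shows O8-C1 with a bond order of 0.33 at the saddle, C1-Br6 with a bond order of 0.48 and C3-O8 with a bond order of 1.40.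

What angle do the two reacting bonds make at the central carbon? Here the computation returns O8-C1-Br6 at 168° at the transition state.

And which way has charge moved between the two partners? The substrate has given up charge at the transition state, and the bromoethane has taken up charge at the transition state.

One question remains, the length of the bond to bromine. The calculation sets a C1-Br6 distance of 1.98 Å in the path's first minimum beside C1-Br6 at 2.54 Å at the saddle point. The guess of 2.35 Å for C1-Br6 lay 0.19 Å too short. The potential mimics ωB97M-V with def2-TZVPD.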